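`C=C[N:3]=[N+:1]=[N-:5].CCOC[C:2]#[CH:7]>>C=C[n:3]1[n:1][n:5][c:2](COCC)[cH:7]1`

`C=C[N:3]=[N+:1]=[N-:5].CC(=O)OCC[C:2]#[CH:7]>>C=C[n:3]1[n:1][n:5][c:2](CCOC(C)=O)[cH:7]1`

As drawn, from left to right, either reaction is a 1,3-dipolar cycloaddition of an azide to an alkyne.

Same in the ethoxy member and the acetoxymethyl member: the azide is vinyl azide, with the vinyl group on N3, the central nitrogen N1 next along and the terminal nitrogen N5 at the end. The alkyne is terminal in both, with C7 carrying its hydrogen and C2 carrying the side chain. The bond changes are the same too: N3-C7 forms and N5-C2 forms, closing a five-membered ring of N3, N1, N5, C2 and C7. As drawn, no bond breaks. The vinyl group stays on N3 and the hydrogen stays on C7. C2 carries a methylene in both alkynes, and the two members differ at that carbon. In the ethoxy member the methylene bears an ethoxy group, which makes the alkyne a propargyl ether. In the acetoxymethyl member the same methylene bears an acetoxymethyl group, which makes the alkyne an acetate ester. The changed group stands on the carbon next to C2, an atom that gains a bond, and it holds no reacting atom itself. Each product is a triazole with the vinyl group on N3, a hydrogen on C7 and the complete side chain of its alkyne on C2.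

Each structure is optimised at B3LYP-D3(BJ)/def2-SVP, and the harmonic frequencies are computed on it at the same level; the level and the medium stay the same throughout: B3LYP-D3(BJ)/def2-SVP, in the gas phase; for either member a barrier is the height above the separated molecules; two barriers that lie 1.0 kcal/mol or less apart count as too close to call; for the free energies every molecule counts as an ideal gas at 1 atm and 298.15 K; two freely moving molecules have become one body at the saddle point, which trades translation and rotation for vibration, and the free energy counts this trade where the electronic energy does not.

In electronic energy the calculation gives 13.8 kcal/mol for the ethoxy member and 14.2 kcal/mol for the acetoxymethyl member; at 0.4 kcal/mol apart the two are too close to call.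

The barriers in free energy are 25.5 kcal/mol for the ethoxy member and 26.6 kcal/mol for the acetoxymethyl member, a gap of 1.1 kcal/mol with the ethoxy member as the lower.

The barriers move by +11.7 kcal/mol for the ethoxy member and by +12.4 kcal/mol for the acetoxymethyl member between electronic energy and free energy; taken as the acetoxymethyl member's barrier less the ethoxy member's, the gap is +0.4 kcal/mol in electronic energy and +1.1 kcal/mol in free energy, a move of 0.7 kcal/mol.

Among 420 counted pairs that 327 reactions of the class form, a gap moves by 0.5 kcal/mol in the median where a barrier moves by 12.5 kcal/mol (sizes alone), and by 1.0 kcal/mol or less in eight pairs of ten; where the gap is called in electronic energy, in 226 pairs, the order holds in free energy in 165, turns in 3 and is too close to call in 58; this pair is one of those counted.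

For a further pair of this class, the gap in electronic energy carries over to free energy as it is, within 1.0 kcal/mol in eight cases of ten; against a gap's 0.5 kcal/mol, a barrier's own median move is 12.5 kcal/mol: twice as much or more; how true the harmonic treatment is lies outside these numbers.

This pair's gap moves by 0.7 kcal/mol, within the 1.0 kcal/mol that eight of ten keep; the order of the two is too close to call in electronic energy and called in free energy, with the ethoxy member the lower.

How often such an estimate holds was counted on some computed cases of the class; for further cases it may hold less often.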